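We put the structures on the board: `n1c2c(c(C[N:7](CCC[CH2:2][Br:9])C[C@H]3CCN(CC=C)CC3(C)C)cc1)cccc2>>[CH2:2]1[N+:7](Cc2ccnc3c2cccc3)(CCC1)C[C@H]1CCN(CC1(C)C)CC=C.[Br-:9]`. The forecaster reasoned that a neutral molecule would become a cation and an anion here. The step is a displacement of bromide by an amine of the same chain, which closes a ring. We read the drawing slowly. On the left N7 is a neutral tertiary nitrogen, and a chain of four carbons runs from it to C2, which bears Br9. On the right N7 carries a positive charge and bromide stands alone as an anion. The new ring of the product counts five atoms, one nitrogen and four carbons. N7-C2 forms and C2-Br9 breaks.

The forecaster argued that pulling those charges apart should be costly with nothing around them. It reasoned that bromide should be a good leaving group and that the primary carbon C2 should be open to attack. It thought that the basic nitrogen and the short tether should ease the cost. Against this, the forecaster judged that the large groups on N7 should get in the way of the attack. It argued that the short ring closure could not line up nitrogen, carbon and bromine straight, and that this bending should add to the barrier. On the geometry, the forecaster reasoned that bromide would have to be almost expelled before the new bond gained enough strength. The forecaster expected C2-Br9 to be stretched strongly and N7-C2 to be fairly short at the transition state. The forecaster concluded with one figure for the barrier and one length for each of the two bonds.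

We turn to the calculation. The origin of both geometries and energies is OrbMol v2 (a neural network potential). Counting starts at the minimum at the start of the path, with gas-phase electronic energy, if nothing else is said. The ring closure comes with a 28.1 kcal/mol barrier. The blind guess of 24.0 kcal/mol for the barrier proved 4.1 kcal/mol too low. Beside it we have a reaction energy of 13.9 kcal/mol between the path's two minima, where the products remain together as an ion pair. The barrier belongs to one initial conformer.

Now we look at the two changing bonds. The Wiberg bond orders come from GFN2-xTB. We write up a bond order of 0.35 for N7-C2 at the transition state and a bond order of 0.52 for C2-Br9. Next we take the bond to bromine, with a C2-Br9 length of 1.95 Å at the path's start and C2-Br9 at 2.53 Å at the saddle point. The forecast of 2.55 Å for C2-Br9 came out 0.02 Å too long. The new bond shows N7-C2 measuring 1.54 Å at the product end and N7-C2 at 2.01 Å at the saddle point. The guess of 2.05 Å for N7-C2 lay 0.04 Å too long. The potential was built to copy ωB97M-V/def2-TZVPD. The reaction energy is uphill only because nothing solvates the ions in the gas phase: in a polar solvent such a ring closure runs downhill, to the ammonium salt.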